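`FC(F)(F)[C:1](=[O:2])[O:7][CH2:5][CH2:8]CCl`

Let us begin with what the drawing shows. C1 carries the trifluoromethyl group and is bonded to both O2 and O7. O7 is joined to the methylene carbon C5, and C5 is joined to C8. C8 carries the chloromethyl group and the hydrogen H8. We write the step on the board: `FC(F)(F)[C:1](=[O:2])[O:7][CH2:5][CH2:8]CCl>>FC(F)(F)[C:1]([OH:2])=[O:7].ClC[CH:8]=[CH2:5]`.

As drawn, from left to right, this step is an ester pyrolysis (syn elimination of an acid from a carboxylic or carbonic ester).

Comparing the two sides of the arrow, we see that H8-O2 forms while H8-C8 and C5-O7 break. C8-C5 rises to a double bond, O7-C1 rises to a double bond, and C1-O2 drops to a single bond. At the transition state the reacting atoms O2, C1, O7, C5, C8 and H8 form a ring of six atoms.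

Now we take up what a forecaster made of these structures. The forecaster reasoned that one cyclic transition state would carry all these changes, with no intermediate. The forecaster argued that the trifluoromethyl group would stabilise the charge on the departing carboxylate-like fragment. It reasoned that C5-O7 should therefore lengthen more readily than in an acetate, and that the barrier should lie under the values of plain acetates. The forecaster expected C5-O7 to change before H8-O2, with the hydrogen pulled across only as C8-C5 gains double-bond character. It expected the transition state to sit central on the way.

Now we follow the path itself, starting from the reactant end. For everything below, energies are given in electronic energy at B3LYP-D3(BJ)/def2-SVP in the gas phase, unless something else is named, and a barrier is counted from the minimum at the reactant end of the path. Bond orders are Wiberg bond orders in the IAO basis.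

How many stages does the path have? The blind forecast that the path would run in one stage holds: the path runs in one stage.

We put a finger on H8 and on the C5-O7 bond: at 25% of the stretch of the path in which the bonds change the electronic energy at B3LYP-D3(BJ)/def2-SVP in the gas phase is 31.5 kcal/mol above the minimum at the reactant end of the path, with H8-O2 at 1.71 Å (bond order 0.07), H8-C8 at 1.10 Å (0.82), C5-O7 at 1.79 Å (0.73).

How high is the saddle point for the passage of H8 across to O2? The calculation finds a barrier of 50.4 kcal/mol in electronic energy above the minimum at the reactant end of the path at ωB97M-V/def2-TZVP//B3LYP-D3(BJ)/def2-SVP in the gas phase. Beside it we write a barrier of 47.1 kcal/mol in electronic energy above the minimum at the reactant end of the path at B3LYP-D3(BJ)/def2-SVP in the gas phase. The blind forecast of 40.0 kcal/mol for the barrier in electronic energy above the minimum at the reactant end of the path at B3LYP-D3(BJ)/def2-SVP in the gas phase lies 7.1 kcal/mol under the calculated value.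

Where on the stretch does this saddle point lie? The transition state comes at 59% of the stretch of the path in which the bonds change. The blind forecast that the transition state would be central holds: judged by how far the bond changes have come at the transition state, 54% on average (under 40% early, over 60% late), the transition state is central; the per cent of the stretch says where it lies on the way, which is another measure.

At which point of the stretch does each of the drawn bonds reach its midpoint? C5-O7 is half changed at 53% of the stretch of the path in which the bonds change; H8-C8 is half changed at 58% of that stretch; H8-O2 is half changed at 60% of that stretch.

Do the bonds change together or one after the other? The blind forecast that C5-O7 would change before H8-O2 along the path has the numbers leaning in its favour: they put C5-O7 ahead, though not by enough on every measure for a firm call.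

Then we return to H8 and the C5-O7 bond: at 98% of the stretch of the path in which the bonds change the electronic energy at B3LYP-D3(BJ)/def2-SVP in the gas phase is 31.0 kcal/mol above the minimum at the reactant end of the path, with H8-O2 at 0.99 Å (bond order 0.74), H8-C8 at 1.82 Å (0.08), C5-O7 at 2.30 Å (0.06).

At 98% of that stretch the path is not yet at its end: the energy there lies 16.9 kcal/mol above the minimum at the product end of the path. Next comes a reaction energy in electronic energy between the minima at the two ends of the path at B3LYP-D3(BJ)/def2-SVP in the gas phase that comes to 14.1 kcal/mol.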